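`COc1ccc([C@@H:9]2[CH:2]=[CH:4][O:5]2)cc1>>COc1ccc(/[CH:9]=[CH:2]/[CH:4]=[O:5])cc1`

`C[Si](C)(C)[C@H:9]1[CH:2]=[CH:4][O:5]1>>C[Si](C)(C)/[CH:9]=[CH:2]/[CH:4]=[O:5]`

Taken from left to right as drawn, the one reaction is a four-electron ring opening of a 2H-oxete and so is the other.

The one change between the two structures is the group on C9: the 4-methoxyphenyl member has a 4-methoxyphenyl ring there, bound through a ring carbon, and the trimethylsilyl member has a trimethylsilyl group, bound through silicon. The left-hand side of each reaction is a four-membered ring containing one oxygen atom. In that ring, C9 is bonded to C2, C2 to C4 by a double bond, C4 to O5, and O5 back to C9. The right-hand side of each reaction is an open chain, an unsaturated aldehyde, with C9 at one end and O5 at the other. The bond O5-C9 breaks, and the ring is gone with it. C2-C9 rises to a double bond, O5-C4 rises to a double bond, and C4-C2 drops to a single bond. In both members and on both sides, the changed group sits directly on C9, an atom whose bonds change. On the left-hand side C9 is the ring carbon that holds O5. On the right-hand side C9 is the chain carbon double-bonded to C2, and the group stands at the end of the chain opposite O5.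

A difference of 1.0 kcal/mol or less is too close to call; above that, the lower reaction energy is the more negative or less positive one; the four reaction energies are electronic energies, computed for the gas phase; reactants and products keep the structures optimised at B3LYP-D3(BJ)/def2-SVP, at whichever level their energy is computed; both reaction energies are defined alike: the difference between the reactant and the product, each at its lowest located minimum, with the left-hand side subtracted.

The reaction energies at B3LYP-D3(BJ)/def2-SVP are -35.3 kcal/mol (the 4-methoxyphenyl member) and -30.5 kcal/mol (the trimethylsilyl member); the difference comes to 4.8 kcal/mol, and the lower value belongs to the 4-methoxyphenyl member.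

The 4-methoxyphenyl member has a reaction energy of -36.5 kcal/mol at B3LYP-D3(BJ)/def2-TZVP, the trimethylsilyl member one of -32.6 kcal/mol, so that the 4-methoxyphenyl member lies 3.9 kcal/mol lower.

Subtracting the 4-methoxyphenyl member's reaction energy from the trimethylsilyl member's gives the energy of a formal exchange: the trimethylsilyl member's reaction forwards, the 4-methoxyphenyl member's backwards.

The step from B3LYP-D3(BJ)/def2-SVP to B3LYP-D3(BJ)/def2-TZVP changes the reaction energy of the 4-methoxyphenyl member by -1.2 kcal/mol and that of the trimethylsilyl member by -2.1 kcal/mol; the difference reads +4.8 kcal/mol at B3LYP-D3(BJ)/def2-SVP and +3.9 kcal/mol at B3LYP-D3(BJ)/def2-TZVP and so changes by 0.9 kcal/mol.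

For this class the count runs over 368 pairs, which draw on 264 reactions: 0.6 kcal/mol is the median size of a difference's change, 0.9 kcal/mol that of a reaction energy's shift; in eight pairs out of ten the change is 1.2 kcal/mol or less; a lower member can be named at B3LYP-D3(BJ)/def2-SVP in 303 pairs: at B3LYP-D3(BJ)/def2-TZVP the same member is lower in 286, the other in none, and the call is too close in 17; this pair is part of that count.

On a further pair from this class, carry the difference at B3LYP-D3(BJ)/def2-SVP over unchanged; eight times out of ten the difference at B3LYP-D3(BJ)/def2-TZVP lies within 1.2 kcal/mol of that; of the 303 ranked pairs the ranking survives in 286; single reaction energies are shifted more, but less than twice as much: 0.9 kcal/mol against 0.6 kcal/mol in the median; whether either level is right in itself, these counts do not say.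

Held against that rule, this pair's difference changes by 0.9 kcal/mol, within the rule's 1.2 kcal/mol; the ranking is the same both times: the 4-methoxyphenyl member lies lower at B3LYP-D3(BJ)/def2-SVP and at B3LYP-D3(BJ)/def2-TZVP.

How often such an estimate holds was counted on some computed cases of the class; for further cases it may hold less often.

B3LYP-D3(BJ)/def2-TZVP puts the reaction energies too low: on the same geometries ωB97M-V/def2-TZVP gives -29.3 kcal/mol for the 4-methoxyphenyl member and -27.5 kcal/mol for the trimethylsilyl member.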